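Question: for the addition of `C=[CH2:4]` to `[CH-:3]=[N+:9]=[C:7]=N`, state which bonds change and how high the barrier of the step is at each level applied to it.

Answer. Two bonds have to be made and one broken. C7-C4 forms between the central carbon of `N=[C:7]=[N+:9]=[CH-:3]` and one carbon of `C=[CH2:4]`. C3-H4 forms at the terminal carbon that carries the formal negative charge. C4-H4 breaks, the hydrogen leaving the same alkene carbon that becomes attached to C7. The whole change reads `N=[C:7]=[N+:9]=[CH-:3].C=[CH2:4]>>[H]/N=[C:7](\[N:9]=[CH2:3])[CH:4]=C`. In the product `[H]/N=[C:7](/[CH:4]=C)[N:9]=[CH2:3]` the vinyl group stands on C7, C3 has become a methylene end, and the formal charges on N9 and C3 are gone. The other carbon of the alkene keeps its double bond to C4 and takes no part in the bond changes.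

The saddle point and the minima on both sides of it were optimised at B3LYP-D3(BJ)/def2-SVP, and every other level is a single point on those structures. How high is the barrier at the geometry's own level? What does each of the other levels give for it, and which way does each shift go?

One convention comes before any energy: what follows is electronic energy at B3LYP-D3(BJ)/def2-SVP in the gas phase wherever nothing else is named, with each barrier counted from the separated molecules. At the geometry's own level the step has a barrier of 8.5 kcal/mol in electronic energy above the separated molecules at B3LYP-D3(BJ)/def2-SVP in the gas phase.

The nearest relative by name is the same level without its dispersion term. There the result is a barrier of 12.7 kcal/mol in electronic energy above the separated molecules at B3LYP/def2-SVP//B3LYP-D3(BJ)/def2-SVP in the gas phase. On the part played by that term, at B3LYP-D3(BJ)/def2-SVP, in electronic energy, the D3(BJ) dispersion term lowers the barrier, counted from the separated molecules, by 4.2 kcal/mol.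

Next come the two levels with the other basis set. The first of them yields a barrier of 14.0 kcal/mol in electronic energy above the separated molecules at M06-2X/def2-TZVP//B3LYP-D3(BJ)/def2-SVP in the gas phase. Against the geometry's own level, going from B3LYP-D3(BJ)/def2-SVP to M06-2X/def2-TZVP//B3LYP-D3(BJ)/def2-SVP, in electronic energy in the gas phase, raises the barrier, counted from the separated molecules, by 5.4 kcal/mol.

The remaining level puts the step at a barrier of 13.5 kcal/mol in electronic energy above the separated molecules at ωB97M-V/def2-TZVP//B3LYP-D3(BJ)/def2-SVP in the gas phase. For this last change of level, going from B3LYP-D3(BJ)/def2-SVP to ωB97M-V/def2-TZVP//B3LYP-D3(BJ)/def2-SVP, in electronic energy in the gas phase, raises the barrier, counted from the separated molecules, by 4.9 kcal/mol.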